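`C[C:7](C)=[N+:6]=[N-:8].C[C:1](C)=[CH2:4]>>C[C:7]1(C)[N:6]=[N:8][CH2:4][C:1]1(C)C`

`C[C:7](C)=[N+:6]=[N-:8].C[C:1]([N+](=O)[O-])=[CH2:4]>>C[C:7]1(C)[N:6]=[N:8][CH2:4][C@@:1]1(C)[N+](=O)[O-]`

Each of the two reactions drawn here, read from left to right, is a 1,3-dipolar cycloaddition of a diazo compound to an alkene.

One group separates the two structures. C1 of the alkene bears two methyl groups in the methyl member; in the nitro member, one of these is replaced by a nitro group, bonded through its nitrogen atom. The other reactant is the same diazo compound in both reactions: C7 carries two methyl groups and is double-bonded to N6, which bears a formal positive charge, and the terminal N8 bears a formal negative charge. In each alkene, C1 is double-bonded to C4, a methylene end. In both reactions, two bonds form, C7-C1 and N8-C4. C7-N6 drops to a single bond, and C1-C4 drops to a single bond. The changed group stands directly on C1, an atom of the new C7-C1 bond. Each product is a ring of five atoms, running C7, N6, N8, C4, C1 and closing back on C7, with N6 and N8 joined by a double bond and free of formal charge. C7 keeps its two methyl groups, and C4 is a ring methylene. C1 of the methyl member's product carries two methyl groups; C1 of the nitro member's product carries a methyl group and the nitro group, and is drawn with one defined configuration.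

The zero of both barriers is the separated molecules; no structure is optimised anew for the other kind of energy: geometries and harmonic frequencies are those of B3LYP-D3(BJ)/def2-SVP; the level and the medium stay the same throughout: B3LYP-D3(BJ)/def2-SVP, in the gas phase; no lower barrier is named where the two lie within 1.0 kcal/mol; to get the zero-point-corrected energy, the harmonic vibrations' zero-point energy is added to the electronic energy.

The methyl member comes to a barrier of 14.4 kcal/mol in electronic energy, the nitro member to one of 2.5 kcal/mol; the nitro member's is the lower by 11.9 kcal/mol.

In the zero-point-corrected energy the barrier is 16.2 kcal/mol for the methyl member and 4.4 kcal/mol for the nitro member, a gap of 11.8 kcal/mol with the nitro member as the lower.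

The barriers move by +1.8 kcal/mol for the methyl member and by +1.9 kcal/mol for the nitro member between electronic energy and the zero-point-corrected energy: the gap (the nitro member's barrier less the methyl member's) goes from -11.9 kcal/mol to -11.8 kcal/mol and so moves by 0.1 kcal/mol.

Taking the counted pairs of the class together, 124 pairs of 143 reactions, the sizes of the moves have these medians: 1.9 kcal/mol for a barrier, 0.2 kcal/mol for a gap; for eight of ten gaps the move is 0.3 kcal/mol or less; where the gap is called in electronic energy, in 103 pairs, the order holds in the zero-point-corrected energy in 103, turns in none and is too close to call in none; this pair is one of those counted.

As for a further pair of this class, the gap in electronic energy stands for the gap in the zero-point-corrected energy, give or take 0.3 kcal/mol in eight cases of ten; a single barrier is another matter: its median move, 1.9 kcal/mol, is at least twice the gap's, 0.2 kcal/mol; these numbers are on the change of the kind of energy alone, not on how true the harmonic treatment is.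

For this pair the gap's move is 0.1 kcal/mol: within the 0.3 kcal/mol that covers eight cases of ten; the nitro member has the lower barrier in electronic energy and in the zero-point-corrected energy alike: the order holds.

How often such an estimate holds was counted on some computed cases of the class; for further cases it may hold less often.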